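When `N#C[C:4]#[N+:8][O-:9]` adds to `COC(=O)[C:3]1=[CH:6]C(=O)C=CC1=O`, which bonds can form, and how high is the barrier of each path?

Start with the atoms as drawn. In the small molecule the cyano group sits on C4, C4 is triply bonded to N8, and N8 is joined to O9; N8 bears a plus and O9 a minus. C4 and O9 are the two atoms that take up new bonds. The ring partner is a six-membered ring with two ring carbonyl groups and two carbon-carbon double bonds. In the labelling above, C3 carries the ester group and C6 a hydrogen, and each of the two stands next to a ring carbonyl. The same molecule with its other double bond labelled is `COC(=O)C1=CC(=O)[CH:1]=[CH:2]C1=O`: there C1 and C2 each carry a hydrogen, and each stands next to a ring carbonyl.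

Either double bond can take C4 at one carbon and O9 at the other. That gives four paths. Path 1, drawn as `N#C[C:4]#[N+:8][O-:9].COC(=O)[C:3]1=[CH:6]C(=O)C=CC1=O>>COC(=O)[C@@:3]12C(=O)C=CC(=O)[C@@H:6]1[O:9][N:8]=[C:4]2C#N`, forms C4-C3 and O9-C6. Path 2, drawn as `N#C[C:4]#[N+:8][O-:9].COC(=O)[C:3]1=[CH:6]C(=O)C=CC1=O>>COC(=O)[C@@:3]12C(=O)C=CC(=O)[C@@H:6]1[C:4](C#N)=[N:8][O:9]2`, forms C4-C6 and O9-C3, with oxygen on the ester-bearing carbon. Path 3, drawn as `N#C[C:4]#[N+:8][O-:9].COC(=O)C1=CC(=O)[CH:1]=[CH:2]C1=O>>COC(=O)C1=CC(=O)[C@@H:1]2[C:4](C#N)=[N:8][O:9][C@@H:2]2C1=O`, forms C4-C1 and O9-C2. Path 4, drawn as `N#C[C:4]#[N+:8][O-:9].COC(=O)C1=CC(=O)[CH:1]=[CH:2]C1=O>>COC(=O)C1=CC(=O)[C@H:1]2[O:9][N:8]=[C:4](C#N)[C@H:2]2C1=O`, forms C4-C2 and O9-C1. Path 1 and path 2 use the double bond that carries the ester group; path 3 and path 4 leave that double bond as drawn and use the other one.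

For the atoms and bonds from here on, bond orders are Wiberg bond orders in the IAO basis and charges are IAO charges, at B3LYP-D3(BJ)/def2-SVP. C3-C6 drops to a single bond in path 1 and path 2, C1-C2 drops to a single bond in path 3 and path 4, and C4-N8 drops from a triple to a double bond in every path. Each path forms its two new bonds in the same step, and at each transition state the reacting atoms form a ring of five atoms. How far apart are the bonding atoms at each transition state? How high does each barrier stand? Do the four barriers separate?

With C4 at C3, the optimised structure has 2.20 Å for C4-C3 and 2.21 Å for O9-C6 at the transition state of path 1. With C4 at C6, the saddle point has 2.11 Å for C4-C6 and 2.35 Å for O9-C3 at the transition state of path 2. Turning to C1-C2, C4 at C1 gives a saddle point with 2.18 Å for C4-C1 and 2.31 Å for O9-C2 at the transition state of path 3. C4 at C2 gives one with 2.17 Å for C4-C2 and 2.32 Å for O9-C1 at the transition state of path 4.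

All four paths start from the same two molecules, and the height of each saddle point is the next question. Unless the sentence names something else, read every energy as electronic energy at ωB97M-V/def2-TZVP on geometries from B3LYP-D3(BJ)/def2-SVP in the gas phase and every barrier as measured from the separated molecules. Joining C4 to C3 comes with a 12.0 kcal/mol barrier in electronic energy above the separated molecules at ωB97M-V/def2-TZVP//B3LYP-D3(BJ)/def2-SVP in the gas phase on path 1. Joining C4 to C6 comes with an 11.1 kcal/mol barrier in electronic energy above the separated molecules at ωB97M-V/def2-TZVP//B3LYP-D3(BJ)/def2-SVP in the gas phase on path 2. Joining C4 to C1 comes with a 12.2 kcal/mol barrier in electronic energy above the separated molecules at ωB97M-V/def2-TZVP//B3LYP-D3(BJ)/def2-SVP in the gas phase on path 3. Joining C4 to C2 comes with an 11.8 kcal/mol barrier in electronic energy above the separated molecules at ωB97M-V/def2-TZVP//B3LYP-D3(BJ)/def2-SVP in the gas phase on path 4.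

Between them the four paths show a range of 1.1 kcal/mol between the lowest and the highest value of the barrier in electronic energy above the separated molecules at ωB97M-V/def2-TZVP//B3LYP-D3(BJ)/def2-SVP in the gas phase in the series. Now the pair path 4 and path 2. The barrier in electronic energy above the separated molecules at ωB97M-V/def2-TZVP//B3LYP-D3(BJ)/def2-SVP in the gas phase of path 2 and that of path 4 lie 0.7 kcal/mol apart, which counts as about the same. Path 2 and path 4 lie too close to name a winner. As for path 1 and path 2, the barrier in electronic energy above the separated molecules at ωB97M-V/def2-TZVP//B3LYP-D3(BJ)/def2-SVP in the gas phase of path 2 and that of path 1 lie 0.9 kcal/mol apart, which counts as about the same. As for path 3 and path 2, going from path 3 to path 2 lowers the barrier in electronic energy above the separated molecules at ωB97M-V/def2-TZVP//B3LYP-D3(BJ)/def2-SVP in the gas phase by 1.1 kcal/mol, from 12.2 kcal/mol to 11.1 kcal/mol.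

What of the products? The bicyclic `COC(=O)[C@@]12C(=O)C=CC(=O)[C@@H]1ON=C2C#N` comes with a reaction energy on path 1 of -42.3 kcal/mol in electronic energy between the separate, relaxed molecules of the two sides at ωB97M-V/def2-TZVP//B3LYP-D3(BJ)/def2-SVP in the gas phase. Its partner `COC(=O)[C@]12ON=C(C#N)[C@H]1C(=O)C=CC2=O` comes with a reaction energy on path 2 of -43.2 kcal/mol in electronic energy between the separate, relaxed molecules of the two sides at ωB97M-V/def2-TZVP//B3LYP-D3(BJ)/def2-SVP in the gas phase. On the other double bond, `COC(=O)C1=CC(=O)[C@@H]2C(C#N)=NO[C@@H]2C1=O` comes with a reaction energy on path 3 of -42.1 kcal/mol in electronic energy between the separate, relaxed molecules of the two sides at ωB97M-V/def2-TZVP//B3LYP-D3(BJ)/def2-SVP in the gas phase. Finally, `COC(=O)C1=CC(=O)[C@H]2ON=C(C#N)[C@H]2C1=O` comes with a reaction energy on path 4 of -42.0 kcal/mol in electronic energy between the separate, relaxed molecules of the two sides at ωB97M-V/def2-TZVP//B3LYP-D3(BJ)/def2-SVP in the gas phase.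

Where along the way do the saddle points stand? The transition state is early in all four paths. Which charges do the two ring carbons of the reacting double bond carry there? With C4 at C3, the calculation has a charge of -0.10 e on C3 at the transition state of path 1 and a charge of -0.10 e on C6. With C4 at C6, it has a charge of -0.16 e on C6 at the transition state of path 2 and a charge of -0.05 e on C3. With C4 at C1, it has a charge of -0.18 e on C1 at the transition state of path 3 and a charge of -0.13 e on C2. With C4 at C2, it has a charge of -0.18 e on C2 at the transition state of path 4 and a charge of -0.13 e on C1.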